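Which bonds change, and how high is the barrier, in the step `CC(=O)[CH:6]=[N+:1]=[N-:4].C[C:2](CO)=[CH2:9]>>CC(=O)[C@H:6]1[N:1]=[N:4][C@:2](C)(CO)[CH2:9]1`?

Two bonds have to be made, C6-C9 and N4-C2, and no bond has to be broken outright. C6-N1 drops to a single bond. C9-C2 drops to a single bond. N1-N4 is drawn as a double bond on both sides of the arrow.

The left-hand molecule is a diazo ketone: C6 carries one hydrogen and an acetyl group, and a chain runs from C6 through N1 to N4, with a formal positive charge on N1 and a formal negative charge on N4. The right-hand molecule is an alkene: C9 is a methylene end, and C2 carries a methyl group and a hydroxymethyl group. The new bonds tie the two ends of the chain to the two alkene carbons: C6 to the methylene end C9, and N4 to the substituted carbon C2. Three atoms of one molecule and two of the other are joined, so a five-membered ring closes as drawn, running C6, N1, N4, C2, C9 and back to C6, with N1-N4 as its one double bond. No atom of the product bears a formal charge. C6 keeps its hydrogen and its acetyl group, and C2 keeps its methyl and hydroxymethyl groups. Each is now a ring carbon with four different substituents. No hydrogen moves, and the carbonyl and hydroxyl groups take no part in the bond changes. Both new bonds belong to the same step. At its saddle point the reacting atoms C6, N1, N4, C2 and C9 form a ring of five atoms, and the acetyl carbonyl group is s-trans to the reacting C6-N1 double bond.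

No structure was relaxed in a solvent: each number there rests on single points at the gas-phase geometries and is set against the gas phase; energies are electronic, at B3LYP-D3(BJ)/def2-SVP, the barrier counted from the complex of the two partners; 0.5 kcal/mol or less counts as about the same. For this ring closure the calculation gives a barrier of 20.4 kcal/mol in the gas phase. With the conductor-like model, acetonitrile raises the barrier by 0.5 kcal/mol; toluene raises it by 0.3 kcal/mol: both count as about the same as in the gas phase. With SMD, acetonitrile leaves the barrier unchanged to the tenth of a kcal/mol; toluene leaves it unchanged to the tenth of a kcal/mol: both count as about the same as in the gas phase. For each solvent the two continuum models, the conductor-like one and SMD, give barriers within 0.5 kcal/mol of each other. Charges are IAO charges. The labelled atoms are, as drawn, C6, N1 and N4 of the diazo chain and C2 and C9 of the alkene, and the bonds that change at them are C6-C9, N4-C2, C6-N1, C9-C2 and N1-N4, the last only in its computed bond order and not in the drawing. The labelled atoms bear 0.27 e less charge, whatever its sign, at the transition state than at the reactant end of the path. Of every 100 steps computed alike whose labelled atoms bear over 0.10 e less charge, signs aside, at the transition state, acetonitrile in the conductor-like model lowers the barrier in 31, leaves it about the same in 38 and raises it in 31: this step is one of the 38 with about the same barrier; in SMD acetonitrile leaves this step's barrier about the same.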